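The forecaster had the structures, the bonds that change, the level and the medium, and no number from the calculation: no energy, no distance, no bond order. The reaction as drawn is `C[C:6](=O)[O:4][N-:7][C:1](=[O:8])[c:2]1cccc(C#N)c1>>C[C:6](=O)[O-:4].N#Cc1ccc[c:2]([N:7]=[C:1]=[O:8])c1`.

As drawn, from left to right, this step is a Lossen rearrangement of an O-acyl hydroxamate anion to an isocyanate and a carboxylate ion.

Read the left side atom by atom. The negative charge sits on N7. N7 has two neighbours, O4 and the carbonyl carbon C1. O4 is joined to C6, the carbonyl carbon of the acetyl group. C1 bears O8 and is joined to C2, a carbon of the benzene ring, and the cyano group stands meta to C2. On the right, acetate has come away through O4, and the ring sits on N7 through C2. Three bonds are drawn as changing: C2-N7 forms, C2-C1 breaks and N7-O4 breaks. C1-N7 rises to a double bond, which gives the isocyanate.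

The forecaster reasoned that acetate should be a good leaving group, with its charge spread over two oxygens. That should make cleaving N7-O4 cheaper. It reasoned that the cyano group would pull electron density from C2 and retard the shift, since the migrating ring should carry partial positive character. The forecaster expected a further cost from giving up the conjugation of the nitrogen anion with the carbonyl as C1 moved toward the linear isocyanate. The forecaster judged that these opposing effects would balance out into one estimate of the barrier.

The forecaster reasoned that N7-O4 should be clearly stretched at the transition state but still unbroken, since the departure of acetate would create the electron demand that pulls the ring across. It pictured C2 bridging C1 and N7, with C2-C1 elongated. The forecaster concluded that the transition state would be central, with bond breaking and bond forming both expected to stand partway along.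

Now the optimised structures, beginning with the bond that ties the ring to the carbonyl carbon. The calculation has C2-C1 at 1.52 Å at the reactant end of the path and C2-C1 at 1.64 Å at the transition state. The forecast of 1.75 Å for C2-C1 was 0.11 Å too long, which counts as a hit.

The bond to the leaving group comes next. Here the optimised structures have N7-O4 at 1.44 Å at the reactant end of the path and N7-O4 at 2.15 Å at the transition state. The forecast of 1.95 Å for N7-O4 was 0.20 Å too short.

That leaves the bond being made, with C2-N7 at 1.91 Å and C2-N7 at 1.39 Å at the product end of the path. The motion over the top of the pass is described by a single imaginary frequency of 540i cm-1. N7-O4 makes up 47% of the stretching of the three forming and breaking bonds in the imaginary mode. C2-N7 makes up 44% of the stretching of the three forming and breaking bonds in the imaginary mode, and C2-C1 makes up 9% of the stretching of the three forming and breaking bonds in the imaginary mode.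

Distances alone leave open how much bonding remains. Bond orders are Wiberg bond orders in the IAO basis and charges are IAO charges, at B3LYP-D3(BJ)/ma-def2-SVP (with p functions on hydrogen). Taking the three drawn bonds in turn, the computed structure has a C2-C1 bond order of 0.63 at the transition state, an N7-O4 bond order of 0.25 and a C2-N7 bond order of 0.37. The bonds around them stand at a C1-N7 bond order of 1.67, a C1-O8 bond order of 1.60 and a C6-O4 bond order of 1.39.

Charges on the atoms tell the same part of the story from another side. The oxygen that goes with the acetate runs as O4 with a charge of -0.27 e at the reactant end of the path and O4 with a charge of -0.58 e at the transition state. For the nitrogen the pair is N7 with a charge of -0.38 e at the reactant end of the path and N7 with a charge of -0.30 e at the transition state.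

How far has each bond come? N7-O4 has covered 73% of the way to its product bond order. C2-N7 has covered 34% of the way to its product bond order, and C2-C1 has covered 35% of the way to its product bond order. On average the three forming and breaking bonds stand at 47% of their change in bond order. The blind forecast that the transition state would be central holds: the transition state is central.

As for the course of the bond changes, along the path the bonds change in one stage. Along the path N7-O4 changes before C2-N7, and along the path C2-C1 lags behind N7-O4. At the transition state, C2-C1 and C2-N7 are about equally far along.

That leaves the energy, the number a chemist planning this step would look for. What follows is electronic energy at ωB97X-D/def2-TZVP on geometries from B3LYP-D3(BJ)/ma-def2-SVP (with p functions on hydrogen) in a conductor-like polarizable continuum model of water wherever nothing else is named, with each barrier counted from the minimum at the reactant end of the path; the geometries were optimised in that medium too. The overall balance is a reaction energy in electronic energy between the minima at the two ends of the path at ωB97X-D/def2-TZVP//B3LYP-D3(BJ)/ma-def2-SVP (with p functions on hydrogen) in a conductor-like polarizable continuum model of water that comes to -30.7 kcal/mol. The climb comes out as a 31.4 kcal/mol barrier in electronic energy above the minimum at the reactant end of the path at ωB97X-D/def2-TZVP//B3LYP-D3(BJ)/ma-def2-SVP (with p functions on hydrogen) in a conductor-like polarizable continuum model of water. The blind forecast of 24.0 kcal/mol for the barrier in electronic energy above the minimum at the reactant end of the path at ωB97X-D/def2-TZVP//B3LYP-D3(BJ)/ma-def2-SVP (with p functions on hydrogen) in a conductor-like polarizable continuum model of water was 7.4 kcal/mol too low.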